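At the reactant end of the path, before any bond has started to change, there are two separate molecules. One is the isocyanide `C[N+:5]#[C-:3]`, the other the tetrazine `CS[c:4]1[n:10][n:6][c:8](SC)[n:2][n:9]1`. The whole step, as drawn with labels on the reacting atoms, is `C[N+:5]#[C-:3].CS[c:4]1[n:10][n:6][c:8](SC)[n:2][n:9]1>>CS[C@:4]12/[C:3](=[N:5]\C)[C@:8](SC)([N:6]=[N:10]1)[N:2]=[N:9]2`. The step drawn here, read from left to right, is a [4+1] cycloaddition of an isocyanide to a 1,2,4,5-tetrazine.

In the isocyanide, the terminal carbon C3 carries a formal negative charge and is drawn with a triple bond to N5, which carries a formal positive charge and a methyl group. The tetrazine has a ring of six atoms, four nitrogens and two carbons. Going round it from C4, one meets N10, N6, C8, N2 and N9, and then C4 again. A methylthio group stands on C4 and another on C8. These two carbons are linked through two pairs of nitrogens: N10 and N6 on one side, N9 and N2 on the other.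

Now the right-hand side of the drawing. Two bonds form, C3-C4 and C3-C8, and both end on the same carbon. C4 and C8 each have four neighbours there: sulfur, C3 and two nitrogens. In the drawing, N9-N2 and N6-N10 rise to a double bond, while C4-N9, C4-N10, N2-C8 and C8-N6 drop to a single bond. C3-N5 is drawn triple on the left and double on the right.

Following these atoms along the path takes two conventions. The level is B3LYP-D3(BJ)/def2-SVP in the gas phase and the energies are given in electronic energy, unless something else is named; a barrier is counted from the complex of the two partners. Bond orders are Wiberg bond orders in the IAO basis and charges are IAO charges.

The atoms to watch are C3 and the two ring carbons C4 and C8. In the calculation, at 25% of the stretch of the path in which the bonds change the electronic energy at B3LYP-D3(BJ)/def2-SVP in the gas phase is 18.6 kcal/mol above the complex of the two partners, with C3-C4 at 2.31 Å (bond order 0.14), C3-C8 at 2.30 Å (0.15).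

Where does the transition state lie? The transition state comes at 46% of the stretch of the path in which the bonds change.

How far have the bond changes come there? Judged by how far the bond changes have come at the transition state, 50% on average (under 40% early, over 60% late), the transition state is central; the per cent of the stretch says where it lies on the way, which is another measure.

How high is this transition state? The calculation finds a barrier in electronic energy above the complex of the two partners at B3LYP-D3(BJ)/def2-SVP in the gas phase that comes to 26.0 kcal/mol, with a barrier in electronic energy above the complex of the two partners at ωB97M-V/def2-TZVP//B3LYP-D3(BJ)/def2-SVP in the gas phase that comes to 26.1 kcal/mol beside it.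

Do C3-C4 and C3-C8 change together, or one after the other? Along the path C3-C8 and C3-C4 change together.

And at the transition state itself, which of the two new bonds has come further? At the transition state, C3-C8 and C3-C4 are about equally far along. The path has a single stage.

Back to C3, with its two new neighbours C4 and C8. On the far side of the transition state, at 75% of the stretch of the path in which the bonds change the electronic energy at B3LYP-D3(BJ)/def2-SVP in the gas phase is 20.8 kcal/mol above the complex of the two partners, with C3-C4 at 1.66 Å (bond order 0.72), C3-C8 at 1.66 Å (0.72). The point at 75% of that stretch is not the path's end: its energy stands 9.3 kcal/mol above the minimum at the product end of the path. The step comes out with a reaction energy of 11.5 kcal/mol in electronic energy between the minima at the two ends of the path at B3LYP-D3(BJ)/def2-SVP in the gas phase.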